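The forecaster looked at `c1c(C(F)(F)F)cc2n(ncc2c1)-c1c[n:7]cc(C(C)(O)C)c1.Fc1ccc([CH2:2][Br:6])cc1>>c1(cc2n(-c3c[n+:7](cc(c3)C(O)(C)C)[CH2:2]c3ccc(cc3)F)ncc2cc1)C(F)(F)F.[Br-:6]` and reasoned that two neutral partners would become an ion pair. In kind, the step is a substitution of halide by a pyridine-type nitrogen.

Let us read the drawing together. N7 is the ring nitrogen of the substrate. That ring carries two substituents: a hydroxyalkyl group and a bicyclic ring system bearing a trifluoromethyl group. C2 is the methylene carbon of the fluorobenzyl bromide, and Br6 is the bromine bonded to it. Between reactants and products the bond N7-C2 forms and the bond C2-Br6 breaks. In the products N7 carries a positive formal charge and bromide stands as an anion.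

What barrier would you write down from the structures alone? The forecaster reasoned that only the mutual attraction of the developing charges would offset the cost of separating them. It judged that the benzylic position should help, because the ring would stabilize a cation-like centre at the saddle point. It expected bromide to be a good leaving group, which should lower the cost too. And what works against that? The forecaster argued that the substituent bearing the trifluoromethyl group would weaken the pyridine as a nucleophile. It expected the partners to be bound to each other through their rings and the hydroxyl group, and part of that binding should be lost at the transition state. It weighed these and guessed a single figure for the barrier.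

What about the lengths? The forecaster pictured a late transition state. It expected C2-Br6 to be strongly stretched from its usual length. It expected benzylic looseness to keep N7-C2 somewhat longer than in a methyl transfer.

Now the calculation. The origin of the geometries and energies is the neural network potential OrbMol v2. The zero is the partners' complex, in gas-phase electronic energy, if nothing else is said.

What is the barrier? The computation yields a 32.2 kcal/mol barrier. The blind forecast of 23.0 kcal/mol for the barrier turned out 9.2 kcal/mol too low. The path began from a single initial conformer.

Next come the bonds. The charges and the Wiberg bond orders come from GFN2-xTB. How strong is each of them at the saddle point? The structure there shows N7-C2 with a bond order of 0.37 in the transition structure and C2-Br6 with a bond order of 0.43.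

Now the lengths, beginning with the bond that breaks. In the calculation you find C2-Br6 measuring 1.96 Å at the reactant end of the path and C2-Br6 measuring 2.60 Å at the saddle. The guess of 2.52 Å for C2-Br6 turned out 0.08 Å too short.

Then the bond that forms. The optimised structures have an N7-C2 distance of 1.50 Å at the product end and N7-C2 measuring 1.92 Å in the transition structure. The forecast of 2.08 Å for N7-C2 came out 0.16 Å too long. The potential mimics ωB97M-V in def2-TZVPD.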